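Here is the problem as it is set. Take the step `CC[O:8][CH:1](C)[CH3:4]>>CC[O+:8]=[C-:1]C.[CH4:4]`, in which an ether gives up methane from one carbon atom. How high is the barrier above the reactant, and how long are C4-H1, C1-H1 and C1-C4 at the transition state? The convention for the answer comes next. The saddle point and the energies at B97-D3/def2-mSVP are those of the data set of Grambow, Pattanaik and Green: electronic energies in the gas phase, each side as the set optimised it, the molecules of a side together as one complex. The set checked that the motion of the imaginary mode fits the bonds that change and reports no path followed down from the saddle point. Bond orders (Wiberg, IAO basis) and IAO charges are ours, at B3LYP-D3(BJ)/def2-SVP on the set's geometries, as is any energy named at that level.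

Now look at the drawn structures with me. In the reactant, C1 carries O8, H1, the methyl carbon C4 and a further methyl group. In the products, the former H1 sits on C4 as methane, and C1 keeps only O8 and the other methyl group. Which bonds change? C4-H1 forms, C1-H1 breaks, C1-C4 breaks. The three reacting atoms C1, H1 and C4 make a ring of three atoms at the transition state.

What would you expect without a computer? The forecaster reasoned that two bonds are given up and only one is won back, plus some help from the oxygen lone pair. It reasoned that the product should therefore be costly in energy. The forecaster thought the back reaction would need only a small increment, so the forward barrier should be the reaction energy plus that increment. For the geometry, the forecaster pictured H1 bridging C1 and C4, with the new bond to C4 expected to be stretched. It also expected the bond from C1 to C4 to be largely severed and long.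

Now the energies. For the climb, the calculation finds a 75.4 kcal/mol barrier above the reactant. Between the two sides it has a reaction energy of 55.4 kcal/mol. What remains for the way back? You get a reverse barrier of 20.0 kcal/mol above the products' complex. Concerning the height, the blind forecast of 82.0 kcal/mol for the barrier lies 6.6 kcal/mol over the calculated value.

And the three-atom ring? The optimised saddle point has lengths of 1.52 Å for C4-H1 and 1.20 Å for C1-H1 and 2.40 Å for C1-C4 at the transition state. For comparison, you have C1-H1 measuring 1.11 Å in the reactant and C1-C4 measuring 1.53 Å. On the new bond to hydrogen: the blind forecast of 1.45 Å for C4-H1 at the transition state is 0.07 Å shorter than the calculated value and counts as a hit. The forecast of 2.15 Å for C1-C4 is 0.25 Å shorter than the calculated value.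

How far have the bonds come? C1-C4 has made 46% of its change in bond order, and on average the three forming and breaking bonds stand at 35% of their change in bond order.

In short: a barrier of 75.4 kcal/mol above the reactant at B97-D3/def2-mSVP; C4-H1 at 1.52 Å and C1-H1 at 1.20 Å and C1-C4 at 2.40 Å at the transition state. A second calculation, at the more reliable ωB97M-V/def2-TZVP//B3LYP-D3(BJ)/def2-SVP, gives this step a forward barrier of 86.4 kcal/mol.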